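The reactant `C1OCC12CO2` is a small spiro ether. A three-membered ring with one oxygen, the epoxide, and a four-membered ring with one oxygen, the oxetane, share a single carbon, and that shared carbon carries no hydrogen. Every other carbon in the molecule is a methylene group next to an oxygen. Both channels told here take hydrogen off one of these methylene groups, and they differ in which one.

Channel 1 works on the epoxide, labelled `C1OC[C:4]12[O:7][CH2:9]2`. C9 is its methylene carbon, bonded to O7 and to the shared carbon C4, and H9 is one of its hydrogens. Between reactant and product C4-H9 forms, C9-H9 breaks and C9-C4 breaks. In the product `C1OC[CH:4]1[O+:7]=[CH-:9]` the epoxide is opened and the oxetane is drawn as before. C9-O7 rises to a double bond as drawn, with a positive formal charge on O7 and a negative one on C9.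

Channel 2 works on the oxetane, labelled `C1OC12C[O:6][CH2:8]2`. C8 is a methylene carbon there, bonded to O6 and to the shared carbon, and it carries both H8a and H8b. C8-H8a breaks, C8-H8b breaks and H8a-H8b forms. The product side is dihydrogen beside `C1O[C@@]12C[O+:6]=[C-:8]2`. Both rings are kept in it, and O6-C8 rises to a double bond as drawn, with the same pair of formal charges on these two atoms.

What would one make of this fork from the drawings alone? The forecaster reasoned that the oxygen next to the carbene carbon of channel 1 would stabilise it by donating a lone pair. It reasoned that opening the epoxide would help this channel as well. For channel 2 the forecaster pictured two hydrogens squeezed towards each other on one side of their carbon, and it thought that this arrangement would suit the orbitals poorly. The forecaster thought that the carbene of channel 2 would stay inside a tight ring, and it thought that oxygen donation would work less well there. The forecaster expected that channel 1 would have the lower barrier, and it guessed a size for the gap.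

For everything that follows, energies are given in electronic energy at ωB97X-D3/def2-TZVP in the gas phase, unless something else is named, and a barrier is counted from the reactant as the data set optimised it. The energies at ωB97X-D3/def2-TZVP are those of the data set of Grambow, Pattanaik and Green; the set checked for each saddle point that the motion of the imaginary mode fits the bonds that change and reports no path followed down from any of them; bond orders, charges and any energy named at B3LYP-D3(BJ)/def2-SVP are ours, on the data set's geometries. On the two barriers: the blind forecast that channel 1 would have the lower barrier holds: the barrier in electronic energy at ωB97X-D3/def2-TZVP in the gas phase (above the reactant as the data set optimised it) on channel 1, 82.4 kcal/mol, is lower than that on channel 2, 93.7 kcal/mol. The blind forecast of 18.0 kcal/mol for the gap by which channel 1 would lie below the other, both barriers taken in electronic energy at ωB97X-D3/def2-TZVP in the gas phase (above the reactant as the data set optimised it), came out 6.7 kcal/mol too large.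

Now the saddle points, one picture each. As a yardstick for how much a bond has changed, bond orders are Wiberg bond orders in the IAO basis, at B3LYP-D3(BJ)/def2-SVP on the data set's geometries. At the saddle point of channel 1 three of the four named atoms, C4, C9 and H9, form a ring, and O7 stands outside it. The calculation finds that C4-H9 stands at 76% of its change in bond order at the transition state of channel 1, C9-H9 stands at 80% of its change in bond order, and C9-C4 stands at 68% of its change in bond order. On the two bonds to H9: C9-H9 and C4-H9 are about equally far along at the transition state of channel 1. By this count the transition state of channel 1 is late.

At the saddle point of channel 2 the ring is made of C8, H8a and H8b, with O6 outside it. Here H8a-H8b stands at 43% of its change in bond order at the transition state of channel 2, C8-H8a stands at 45% of its change in bond order, and C8-H8b stands at 52% of its change in bond order. For H8a and its two partners, at the transition state of channel 2, C8-H8a and H8a-H8b are about equally far along. In the computed structure the transition state of channel 2 is central.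

What does each product side come to in energy? In the calculation the reaction energy in electronic energy at ωB97X-D3/def2-TZVP in the gas phase (between the two sides as the data set optimised them) on channel 1, 45.1 kcal/mol, is lower than that on channel 2, 77.3 kcal/mol. As for the heights of the saddle points, the barrier in electronic energy at ωB97X-D3/def2-TZVP in the gas phase (above the reactant as the data set optimised it) of channel 2 lies 11.3 kcal/mol above that of channel 1. No winner is named among these channels: the data set holds further channels from this reactant that are not told here.

What sets the two saddle points apart? On how evenly the bonds change, the synchronicity at the transition state of channel 1, 0.96, and that at the transition state of channel 2, 0.94, are about the same. On how much they have changed, the mean share of their change in bond order that the three forming and breaking bonds have made at the transition state of channel 1, 75%, is larger than that at the transition state of channel 2, 47%. How does that mean share go with the barrier in this pair? In this pair the lower barrier in electronic energy at ωB97X-D3/def2-TZVP in the gas phase goes with the larger mean share of their change in bond order that the three forming and breaking bonds have made at the transition state.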